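`CC[C:8](=[CH2:5])[CH2:1][O:3][C:7](OC)=[CH2:2]`

Two bonds carry this rearrangement: C2-C5 forms and O3-C1 breaks. In the reactant `CC[C:8](=[CH2:5])[CH2:1][O:3][C:7](OC)=[CH2:2]` the oxygen O3 links the methylene carbon C1 to the carbon C7, which also bears a methoxy group and the terminal methylene C2. C1 is attached to C8, and C8 holds an ethyl group and the terminal methylene C5. The chain C2, C7, O3, C1, C8, C5 therefore has a methylene carbon at each end, and these two ends are the atoms that become joined. The other four bonds of the chain change their order as drawn. C7-O3 rises to a double bond, the carbonyl of the methyl ester in `CC[C:8]([CH2:5][CH2:2][C:7](OC)=[O:3])=[CH2:1]`. C1-C8 rises to a double bond. C2-C7 drops to a single bond. C8-C5 drops to a single bond. At the saddle point the reacting atoms form a ring of six atoms in a chair shape. The saddle point and the minima on both sides were optimised at B3LYP-D3(BJ)/def2-SVP, and each further level is a single point on those geometries. How high is the barrier of this step at each level? What does the reaction energy come to? By how much does the barrier differ from that of the geometry's own level? For the energies, barriers are counted from the reactant at its lowest located minimum; unless something else is named they are given in electronic energy, in the gas phase, at B3LYP-D3(BJ)/def2-SVP. As for the height of the step, on the geometries optimised at B3LYP-D3(BJ)/def2-SVP, the saddle point's and those of the minima on both sides, the barrier in electronic energy above the reactant at its lowest located minimum in the gas phase comes to 21.2 kcal/mol at B3LYP-D3(BJ)/def2-SVP, 25.6 kcal/mol at M06-2X/6-311+G(d,p) and 24.6 kcal/mol at ωB97X-D/6-311+G(d,p).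

The energy balance between ketene acetal and ester comes next. At the geometry's own level the calculation finds a reaction energy in electronic energy between the separate, relaxed molecules of the two sides at B3LYP-D3(BJ)/def2-SVP in the gas phase that comes to -35.5 kcal/mol. The first single point yields a reaction energy in electronic energy between the separate, relaxed molecules of the two sides at M06-2X/6-311+G(d,p)//B3LYP-D3(BJ)/def2-SVP in the gas phase that comes to -35.5 kcal/mol. The second has a reaction energy in electronic energy between the separate, relaxed molecules of the two sides at ωB97X-D/6-311+G(d,p)//B3LYP-D3(BJ)/def2-SVP in the gas phase that comes to -38.8 kcal/mol.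

The shifts of the barrier against the geometry's own level are taken in the same order. In electronic energy in the gas phase, the change from B3LYP-D3(BJ)/def2-SVP to M06-2X/6-311+G(d,p)//B3LYP-D3(BJ)/def2-SVP raises the barrier, counted from the reactant at its lowest located minimum, by 4.4 kcal/mol. In electronic energy in the gas phase, the change from B3LYP-D3(BJ)/def2-SVP to ωB97X-D/6-311+G(d,p)//B3LYP-D3(BJ)/def2-SVP raises the barrier, counted from the reactant at its lowest located minimum, by 3.4 kcal/mol.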